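In `CC(=O)[N-:4]/[N+:6](C)=[N:7]/C.c1ccc([C:5]#[CH:8])nc1>>CC(=O)[N:4]1[N:6](C)[N:7](C)[CH:8]=[C:5]1c1ccccn1`, an acetyl group sits on N4, a methyl group sits on each of N6 and N7, a pyridine ring sits on C5, and a hydrogen sits on C8. As drawn, from left to right, this step is a 1,3-dipolar cycloaddition of an azimine to an alkyne. The left side holds two molecules. The azimine is an open chain of three nitrogens, N4, N6 and N7, with the formal negative charge on N4, the formal positive charge on the middle atom N6, and a double bond between N6 and N7. The alkyne is an ethynylpyridine: C5 and C8 share a triple bond, C8 is the end of that two-carbon unit, and C5 is joined to the ring carbon beside the pyridine nitrogen. The right side holds one molecule, built on a ring of five atoms, three nitrogens and two carbons, in the order N4, N6, N7, C8, C5. Two bonds are new on the product side: N7-C8 joins the methyl-bearing end of the nitrogen chain to the hydrogen-bearing alkyne carbon, and N4-C5 joins the acetyl-bearing end to the pyridine-bearing alkyne carbon. As drawn, no pair of bonded atoms comes apart. N7-N6 drops to a single bond, and C8-C5, triple in the alkyne, is a double bond in the product. In the product, N4, N6 and N7 each carry three single bonds and are formally neutral. The energies are electronic, in the gas phase; reaction energies are differences between the separate, relaxed molecules of the two sides; both levels are run on one set of geometries, from B3LYP-D3(BJ)/def2-SVP. This step's reaction energy reads -69.8 kcal/mol at B3LYP-D3(BJ)/def2-SVP and -59.0 kcal/mol at B3LYP-D3(BJ)/def2-TZVP; the shift is +10.8 kcal/mol. In this class, with 413 steps counted, the shift has its median at +9.5 kcal/mol; +7.8 kcal/mol to +11.4 kcal/mol holds eight of ten; this step is among those counted and lies inside that span. On a further step of the class, add 9.5 kcal/mol to the value at B3LYP-D3(BJ)/def2-SVP, and the result estimates its reaction energy at B3LYP-D3(BJ)/def2-TZVP, give or take 1.9 kcal/mol, as far as that span reaches from the median; what the margin covers is the shift's spread among the counted steps, not the error of either level. Applied to this step, the rule turns -69.8 kcal/mol into -60.3 kcal/mol (plus 9.5 kcal/mol), against -59.0 kcal/mol at B3LYP-D3(BJ)/def2-TZVP, 1.3 kcal/mol away, inside the margin.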